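`CC[C@@H]1[C@@H](C=O)[C@H:4]2[N:6]=[N:9][C@:3]1(C)[N:1]=[N:5]2>>CC[C@@H]1[C@@H](C=O)[CH:4]=[N:6][N:9]=[C:3]1C.[N:5]#[N:1]`

`CO[C@@H]1[C@@H](C=O)[C@H:4]2[N:6]=[N:9][C@:3]1(C)[N:1]=[N:5]2>>CO[C@@H]1[C@@H](C=O)[CH:4]=[N:6][N:9]=[C:3]1C.[N:5]#[N:1]`

Read from left to right, both reactions drawn here are of one class: each is a retro-Diels-Alder loss of dinitrogen from the bridged adduct of an azine and an alkene or allene.

What stays the same in the ethyl member and the methoxy member is the cage: two bridgehead carbons, C3 and C4, joined by three bridges of two atoms each. One bridge is the double-bonded nitrogen pair N1 and N5, a second is the double-bonded nitrogen pair N6 and N9, and the third is a pair of saturated carbons. C3 carries a methyl group and C4 a hydrogen, and the bridge carbon bonded to C4 carries an aldehyde group. In both reactions two bonds break, C3-N1 and N5-C4, and none forms between atoms that were apart. N1-N5 rises to a triple bond. In the part that stays behind, C3-N9 and C4-N6 each rise to a double bond, and N6-N9 drops to a single bond. The one change from member to member is the group on the bridge carbon bonded to C3: an ethyl group in the ethyl member, a methoxy group in the methoxy member. That carbon stands next to C3, an atom that loses a bond. The products are dinitrogen and a six-membered ring with two neighbouring nitrogens, which keeps the methyl, the aldehyde and the changed group.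

A gap is called only where it is larger than 1.0 kcal/mol; the level B3LYP-D3(BJ)/def2-SVP and the gas phase apply to every barrier here; both members' barriers are counted from the reactant at its lowest located minimum; the geometries come from B3LYP-D3(BJ)/def2-SVP for both kinds of energy, the harmonic frequencies from the same level; the zero-point-corrected energy is the electronic energy plus the zero-point energy of the harmonic vibrations.

In electronic energy one finds a barrier of 9.7 kcal/mol for the ethyl member and of 8.5 kcal/mol for the methoxy member; between the two lies a gap of 1.2 kcal/mol, the methoxy member being the lower.

The barriers in the zero-point-corrected energy are 7.9 kcal/mol for the ethyl member and 6.8 kcal/mol for the methoxy member, a gap of 1.1 kcal/mol with the methoxy member as the lower.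

The barriers move by -1.8 kcal/mol for the ethyl member and by -1.7 kcal/mol for the methoxy member between electronic energy and the zero-point-corrected energy; the gap, the methoxy member's barrier less the ethyl member's, goes from -1.2 kcal/mol to -1.1 kcal/mol: a move of 0.1 kcal/mol.

Among 416 counted pairs that 385 reactions of the class form, a barrier's move has a median size of 1.9 kcal/mol, a gap's move one of 0.1 kcal/mol, and eight of ten gaps move by no more than 0.1 kcal/mol; of the 71 pairs whose gap is called in electronic energy, the order in the zero-point-corrected energy is the same in 59, the reverse in none and too close to call in 12; the class's count takes in this pair too.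

As for a further pair of this class, carry the gap over from electronic energy to the zero-point-corrected energy unchanged and allow 0.1 kcal/mol, which covers eight cases of ten; against a gap's 0.1 kcal/mol, a barrier's own median move is 1.9 kcal/mol: twice as much or more; what is counted is what the change of the kind of energy does to a pair's gap, not the error of the harmonic treatment.

For this pair the gap's move is 0.1 kcal/mol: within the 0.1 kcal/mol that covers eight cases of ten; and the order stands: the lower barrier is the methoxy member's in electronic energy and in the zero-point-corrected energy.

How often such an estimate holds was counted on some computed cases of the class; for further cases it may hold less often.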